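`Fc1cccc([N:2]=[N+:5]=[N-:6])c1.C/[CH:3]=[CH:1]/CC#N`

The two reactants can be described from their drawn atoms alone. In the azide, N2 is the nitrogen attached to the aromatic ring, which carries a fluorine meta to that attachment; N5 is the central nitrogen, with a formal positive charge, and N6 is the terminal nitrogen, with a formal negative charge and no substituent. In the alkene, C3 bears a methyl group and one hydrogen, while C1 bears a cyanomethyl group and one hydrogen, and the double bond C3-C1 is drawn trans. The cyano group stands one methylene away from C1.

The step as drawn is `Fc1cccc([N:2]=[N+:5]=[N-:6])c1.C/[CH:3]=[CH:1]/CC#N>>C[C@H:3]1[N:2](c2cccc(F)c2)[N:5]=[N:6][C@@H:1]1CC#N`. The step drawn here, read from left to right, is a 1,3-dipolar cycloaddition of an azide to an alkene.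

Two bonds form, N2-C3 and N6-C1. The drawing places the methyl-bearing carbon on the nitrogen that carries the aromatic ring, and the carbon with the cyanomethyl group on the unsubstituted terminal nitrogen. C3-C1 drops to a single bond, and N2-N5 drops to a single bond. The drawn product contains a five-membered ring of three nitrogen atoms and two carbon atoms.

What the drawings leave open is the place of the transition state on the path and the height of its barrier; those are questions for the calculation. Two conventions apply to its numbers. The setting, unless another is named: electronic energy, B3LYP-D3(BJ)/def2-SVP, the gas phase, with a barrier measured from the complex of the two partners. The bond orders are of Wiberg's kind, in the IAO basis and the charges are IAO charges. The path runs in one stage.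

Where does the transition state lie? 43% of the stretch of the path in which the bonds change lies before the transition state. In terms of bond order, how far has that transition state come? The two forming bonds have made 36% of their change in bond order at the transition state, on average: by that measure (under 40% early, over 60% late) it is early; where it lies on the way, in per cent of the stretch, is another measure.

How high is that transition state? The calculation finds a 20.9 kcal/mol barrier above the complex of the two partners, in electronic energy at B3LYP-D3(BJ)/def2-SVP in the gas phase. Beside that figure stands a 25.0 kcal/mol barrier above the complex of the two partners, in electronic energy at ωB97M-V/def2-TZVP//B3LYP-D3(BJ)/def2-SVP in the gas phase.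

Attention turns to the pairs N2-C3 and N6-C1: once 50% of the stretch of the path in which the bonds change lies behind, the electronic energy at B3LYP-D3(BJ)/def2-SVP in the gas phase has come to 20.4 kcal/mol above the complex of the two partners; N2-C3 measures 2.10 Å (bond order 0.39), N6-C1 measures 2.04 Å (0.47). Those two bonds are the ones to read again: once 100% of that stretch lies behind, the energy has come to -10.4 kcal/mol; N2-C3 measures 1.60 Å (bond order 0.88), N6-C1 measures 1.52 Å (0.95).

The path goes on beyond the point at 100% of that stretch: the energy there is still 9.7 kcal/mol above the minimum at the product end of the path. The step as drawn has a reaction energy that comes to -20.1 kcal/mol between the minima at the two ends of the path, in electronic energy at B3LYP-D3(BJ)/def2-SVP in the gas phase.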